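Bonds to sort out, with the labels taken from `CC(=O)Oc1cc[c:8]([O:5]/[C:6](C)=[N:4]/C)cc1>>CC(=O)Oc1cc[c:8]([N:4](C)[C:6](C)=[O:5])cc1`: C8-N4 forms and C8-O5 breaks. The step drawn here, read from left to right, is a Chapman rearrangement. On the left stands one molecule, an aryl imidate: a benzene ring bonded at C8 to O5, with O5 bonded to C6 and C6 double-bonded to N4. A methyl group is attached to C6 and another to N4. Para to C8 the ring bears an acetoxy group, an unlabelled ester group joined to the ring through its own oxygen. On the right stands one molecule as well, a tertiary amide and an isomer of the left-hand one. Its nitrogen, N4, carries three single bonds to carbon: to C8, to C6 and to its methyl group. C6-N4 drops to a single bond. O5-C6 rises to a double bond, and O5 is the carbonyl oxygen of the amide, with C6 as its one partner. The chain O5, C6, N4 is an imidate unit on the left and an amide unit on the right, joined to the ring at opposite ends: through O5 on the left, through N4 on the right. Neither side has a formal charge anywhere. The two reaction energies told here are taken between the reactant and the product, each at its lowest located minimum, as the product side's energy less the reactant side's; geometries, harmonic frequencies and energies are all computed at B3LYP-D3(BJ)/def2-SVP in the gas phase; the class is one in which one molecule becomes another. This step has an electronic reaction energy of -21.5 kcal/mol; with zero-point energy it stands at -21.0 kcal/mol: a correction of +0.5 kcal/mol. Zero-point energy is what vibrations hold even at absolute zero; the number of molecules stays the same, so no free motion is traded for vibration: the correction comes from vibrations that have grown stiffer or softer. Class aside, over 14,077 computed steps in which one molecule becomes another, none larger than 26 non-hydrogen atoms, around a median of 0.0 kcal/mol, four in five of the corrections lie from -0.9 kcal/mol to +1.8 kcal/mol; so a step of no known class is estimated by its electronic reaction energy unchanged, with 1.8 kcal/mol as the margin. Counting this class alone, 151 steps give a median correction of +0.6 kcal/mol, four in five between +0.3 kcal/mol and +0.8 kcal/mol; this step lies inside that range. The reaction energy with zero-point energy of a further step of this class is estimated by its electronic reaction energy plus 0.6 kcal/mol, the margin being 0.3 kcal/mol, as far as that range reaches from the median; it is the correction's spread that the margin measures: how accurate the reaction energy is at this level is another matter. Worked on this step, the rule by the count of molecules keeps -21.5 kcal/mol; computed: -21.0 kcal/mol; 0.5 kcal/mol apart, inside the count's margin of 1.8 kcal/mol. By the class's median, -21.5 kcal/mol plus 0.6 kcal/mol, the estimate for this step is -20.9 kcal/mol: a gap of 0.1 kcal/mol to the computed -21.0 kcal/mol, inside the class's margin of 0.3 kcal/mol; the nearer estimate is the class's.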